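`[H]/N=[CH:4]/[CH3:5].NN(N)[N:6]=[CH2:2]`

What does swapping the group on N6 do to a double hydrogen transfer, and where at the saddle point does the swap show up?

Setup for later. Both reactions use the same hydrogen source, `[H]/N=[CH:4]/[CH3:5]`. It gives H5 from C5 and H4 from C4, and the product drawn for it is `[CH2:5]=[C:4]=N`. The acceptor takes H5 at C2 and H4 at N6. In one member the acceptor is `NN(N)[N:6]=[CH2:2]`, with the triazan-2-yl group on N6; in the other it is `C=C[N:6]=[CH2:2]`, with a vinyl group there. The varied group sits directly on an atom that gains a bond. Two bonds form, H5-C2 and H4-N6, and two break, C5-H5 and C4-H4. The reacting atoms make a ring of six at the transition state.

Convention before any energy: what follows is electronic energy at B3LYP-D3/TZVP in the gas phase wherever nothing else is named, with each barrier counted from the separate reactants, each as the data set optimised it on its own. The energies are the RGD1 data set's own, at B3LYP-D3/TZVP; the set assigned each saddle point to its reaction with a trained classifier and reports no path followed from any of them at a DFT level; bond orders and charges are ours, at B3LYP-D3(BJ)/def2-SVP on the data set's geometries. On the barriers, going from the vinyl member to the triazan-2-yl member raises the barrier in electronic energy at B3LYP-D3/TZVP in the gas phase (above the separate reactants, each as the data set optimised it on its own) by 5.4 kcal/mol, from 56.3 kcal/mol to 61.7 kcal/mol.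

Now the two saddle points, bond by bond. The group stands on N6. The bond to ask about next is H4-N6: H4-N6 at the transition state of the vinyl member, 1.13 Å, is shorter than that bond at the transition state of the triazan-2-yl member, 1.24 Å. H4 comes off C4, and here C4-H4 at the transition state of the vinyl member, 1.59 Å, is longer than that bond at the transition state of the triazan-2-yl member, 1.42 Å. Then the other hydrogen, at the carbon side of the acceptor: H5-C2 at the transition state of the vinyl member, 1.49 Å, is longer than that bond at the transition state of the triazan-2-yl member, 1.35 Å. For its partner bond, C5-H5 at the transition state of the vinyl member, 1.29 Å, is shorter than that bond at the transition state of the triazan-2-yl member, 1.41 Å.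

How do the two breaking bonds compare inside each member? For one, C5-H5 at the transition state of the triazan-2-yl member, 1.41 Å, and C4-H4, 1.42 Å, are about the same. For the other, C4-H4 at the transition state of the vinyl member, 1.59 Å, is longer than C5-H5, 1.29 Å.

A note on definitions: the bond orders are of Wiberg's kind, in the IAO basis, at B3LYP-D3(BJ)/def2-SVP on the data set's geometries. In the vinyl case, at the transition state of the vinyl member, H4-N6 is further along than H5-C2, and C4-H4 is further along than C5-H5 at the transition state of the vinyl member. How evenly do the four bonds change? By the computed measure, the synchronicity at the transition state of the triazan-2-yl member, 0.96, is larger than that at the transition state of the vinyl member, 0.80. For the overall advance, the mean share of their change in bond order that the four forming and breaking bonds have made at the transition state of the vinyl member, 55%, and that at the transition state of the triazan-2-yl member, 55%, are about the same, and the transition state is central in both members.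

For the product side, the reaction energy in electronic energy at B3LYP-D3/TZVP in the gas phase (between the molecules of the two sides, each as the data set optimised it on its own) for the vinyl member, 4.7 kcal/mol, is lower than that for the triazan-2-yl member, 13.3 kcal/mol.

Which distance at N6 goes with which barrier?

In this pair the lower barrier in electronic energy at B3LYP-D3/TZVP in the gas phase goes with the shorter H4-N6 distance at the transition state.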